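I begin with the drawing: `C[C:3]1([CH3:9])C[N-:6][NH+:1]=[C:8]1N>>C[C:3]1=[C:8](N)[NH:1][N:6]([CH3:9])C1`.

The forecaster thought this was an intramolecular methyl migration. I want the drawing straight before I follow that thought any further. The reactant ring has five atoms. C3 carries two methyl groups, and C9 is one of them. The methylene carbon joins C3 to N6. N6 bears the formal negative charge. N1 bears the formal positive charge and a hydrogen. C8 carries the amino group and is double-bonded to N1. On the product side, C9 stands on N6 and one methyl group remains on C3. The drawn product carries no formal charges.

That fixes the bookkeeping. C9-N6 forms and C9-C3 breaks. C8-C3 rises to a double bond. N1-C8 drops to a single bond. N6-N1 is drawn single on both sides, so I give it no word of change.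

Now I follow the forecaster's reasoning. The forecaster reasoned that N6 would be the nucleophile and C9 the electrophilic centre. The forecaster expected an internal substitution at a methyl carbon. It reasoned that the electron pair of the breaking bond would stay on C3 and pass into the iminium system. The forecaster pictured the methyl group nearly planar and inverted above the methylene carbon. The forecaster expected that arrangement to set the height of the barrier. Both partial bonds should be long and stretched. C9-N6 should be slightly longer than C9-C3, since the nitrogen attack would be only partly advanced. The forecaster judged the transition state central, with the two bonds stretched about equally.

I turn to the calculation, one question at a time. The ground rules for energy come at this point: energies are given in electronic energy at ωB97M-V/def2-TZVP//B3LYP-D3(BJ)/def2-SVP in the gas phase, unless something else is named, and a barrier is counted from the minimum at the reactant end of the path.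

Where does the path finish, relative to where it began? The calculation reports a reaction energy in electronic energy between the minima at the two ends of the path at ωB97M-V/def2-TZVP//B3LYP-D3(BJ)/def2-SVP in the gas phase that comes to -8.9 kcal/mol.

How high is the climb between those two ends? The climb comes out as a barrier of 55.5 kcal/mol in electronic energy above the minimum at the reactant end of the path at ωB97M-V/def2-TZVP//B3LYP-D3(BJ)/def2-SVP in the gas phase. The blind forecast of 38.0 kcal/mol for the barrier in electronic energy above the minimum at the reactant end of the path at ωB97M-V/def2-TZVP//B3LYP-D3(BJ)/def2-SVP in the gas phase lies 17.5 kcal/mol under the calculated value.

Next comes the shape of the path. The path runs in one stage.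

I go to the geometry now, with the breaking bond as my starting point. The optimised structures give C9-C3 at 1.54 Å at the reactant end of the path and C9-C3 at 2.35 Å at the transition state. The forecast of 2.05 Å for C9-C3 is 0.30 Å shorter than the calculated value.

The forming bond is my next question. Here I read C9-N6 at 1.46 Å at the product end of the path and C9-N6 at 2.38 Å at the transition state. The forecast of 2.15 Å for C9-N6 is 0.23 Å shorter than the calculated value.

Lengths give me only the skeleton, so I want the electrons too. Charges are IAO charges and bond orders are Wiberg bond orders in the IAO basis, at B3LYP-D3(BJ)/def2-SVP.

I look at the three atoms of the transfer, one at a time, and keep each atom's two values side by side. On N6 I find a charge of -0.37 e on N6 at the reactant end of the path and a charge of -0.28 e on N6 at the transition state. The migrating carbon has a charge of -0.39 e on C9 at the reactant end of the path and a charge of -0.48 e on C9 at the transition state. Its old partner has a charge of 0.02 e on C3 at the reactant end of the path and a charge of -0.02 e on C3 at the transition state.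

What do the bonds at the migrating carbon look like at the saddle point? They carry a bond order of 0.41 for C9-N6 and a bond order of 0.37 for C9-C3.

Then I check the three ring bonds that appear on the list of changes. These carry a bond order of 1.26 for N6-N1, a bond order of 1.39 for C8-C3 and a bond order of 1.21 for N1-C8.

That leaves one question: where on the way does the saddle point stand? C9-C3 has made 62% of its change in bond order, and C9-N6 has made 39% of its change in bond order. C9-C3 is further along than C9-N6 at the transition state. On average the two forming and breaking bonds stand at 51% of their change in bond order at the transition state. The calculation also reports a synchronicity of 0.77 at the transition state. The blind forecast that the transition state would be central holds: the saddle point is central.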